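The bonds to be made in `CC(=O)[CH:4]=[N+:2]=[N-:5].COC[C:1](C)=[CH2:3]>>COC[C@:1]1(C)[C@@H:4](C(C)=O)[N:2]=[N:5][CH2:3]1` are C4-C1 and N5-C3, and no bond breaks outright: C4-N2 drops to a single bond, and C1-C3 drops to a single bond. Two molecules stand on the left of the arrow. In `CC(=O)[CH:4]=[N+:2]=[N-:5]` the carbon C4 carries one hydrogen and an acetyl group and is joined to a chain of two nitrogens, with a formal positive charge on the inner nitrogen N2 and a formal negative charge on the terminal nitrogen N5. In `[CH2:3]=[C:1](C)COC` the alkene has a methylene end, C3, and a substituted end, C1, which bears a methyl group and a methoxymethyl group. The labels across the arrow show which ends meet: C4 bonds to the substituted carbon C1, and the terminal nitrogen N5 bonds to the methylene carbon C3. Both new bonds form in the same step. The product `COC[C@@:1]1(C)[CH2:3][N:5]=[N:2][C@@H:4]1C(C)=O` is a five-membered ring, read round as C1, C4, N2, N5, C3 and back to C1, with a double bond between N2 and N5 and no formal charge on either nitrogen. C4 keeps its hydrogen and acetyl group, and C1 keeps its methyl and methoxymethyl groups, so C1 and C4 are neighbouring stereocentres in the ring. At the saddle point the reacting atoms form a ring of five atoms, and the acetyl carbonyl group is s-trans to the reacting C4-N2 double bond. Energies are electronic, at B3LYP-D3(BJ)/def2-SVP; the barrier is counted from the complex of the two partners; each number in a solvent rests on single points at the gas-phase geometries and is set against the gas phase; 0.5 kcal/mol or less counts as about the same. The calculation gives this ring closure a barrier of 23.5 kcal/mol in the gas phase. For acetonitrile, the conductor-like model raises the barrier by 0.1 kcal/mol; SMD lowers it by 0.8 kcal/mol: the first counts as about the same as in the gas phase. The ketone carbonyl and the ether oxygen carry no labels and stand as drawn on both sides of the arrow. For toluene, the conductor-like model leaves the barrier unchanged to the tenth of a kcal/mol; SMD lowers it by 0.6 kcal/mol: the first counts as about the same as in the gas phase. Acetonitrile and toluene leave the barrier about where the other does, 0.1 kcal/mol apart, both in the conductor-like model. Charges are IAO charges. The labelled atoms are the acetyl-bearing carbon C4, the nitrogens N2 and N5, and the alkene carbons C1 and C3; at them C4-C1 and N5-C3 form, C4-N2 and C1-C3 each drop to a single bond, and N2-N5 is drawn as a double bond on both sides. Signs aside, the labelled atoms bear 0.30 e less charge at the transition state than at the reactant end of the path. In every 100 steps computed alike whose labelled atoms bear over 0.10 e less charge, signs aside, at the transition state, acetonitrile in the conductor-like model lowers the barrier in 31, raises it in 33 and leaves it about the same in 36: this step belongs to the 36 with about the same barrier; in SMD acetonitrile lowers this step's barrier.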